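In `CC(C)[C:5](C)=[C:4]=O.COC(=O)[CH:7]=[O:9]>>COC(=O)[C@@H:7]1[C@:5](C)(C(C)C)[C:4](=O)[O:9]1`, the terminal ketene carbon C5 carries a methyl and an isopropyl group beside the central carbon C4, and the aldehyde carbon C7, double-bonded to O9, carries the methyl ester group. The new bonds C5-C7 and C4-O9 form, while C5-C4 drops to a single bond and C7-O9 drops to a single bond. The product is drawn with a four-membered ring. As drawn, from left to right, this step is a [2+2] cycloaddition of a ketene with a carbonyl compound to a beta-lactone. In the saddle point discussed here, the ester carbonyl group lies s-trans to the reacting C7-O9 double bond.

The forecaster reasoned that the two alkyl groups on C5 would make C4 a little less electrophilic and so slow the attack of O9. It expected a further cost from the isopropyl group as C5 turned quaternary. The forecaster judged that the ester group on C7 would on balance lower the barrier. For the overall energy, the forecaster reasoned that trading two pi bonds for two single bonds would release energy. It thought the four-membered ring and the quaternary carbon would hold that release back.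

The first question is how high the climb is on the bare electronic surface. For all that follows, the level is ωB97M-V/def2-TZVP//B3LYP-D3(BJ)/def2-SVP in the gas phase and the energies are given in electronic energy, unless something else is named; a barrier is counted from the separated molecules. On that footing the calculation gives a barrier of 22.8 kcal/mol in electronic energy above the separated molecules at ωB97M-V/def2-TZVP//B3LYP-D3(BJ)/def2-SVP in the gas phase. The blind forecast of 26.0 kcal/mol for the barrier in electronic energy above the separated molecules at ωB97M-V/def2-TZVP//B3LYP-D3(BJ)/def2-SVP in the gas phase came out 3.2 kcal/mol too high.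

One saddle point can be quoted as several barriers, depending on the kind of energy. Zero-point energy is the vibrational energy that a molecule keeps even at absolute zero. With that term included, the step has a barrier of 24.2 kcal/mol in electronic energy with zero-point energy above the separated molecules at ωB97M-V/def2-TZVP//B3LYP-D3(BJ)/def2-SVP in the gas phase. Going from electronic energy to electronic energy with zero-point energy at B3LYP-D3(BJ)/def2-SVP in the gas phase raises the barrier, counted from the separated molecules, by 1.4 kcal/mol. The next rung of the ladder is a barrier of 23.4 kcal/mol in enthalpy above the separated molecules at ωB97M-V/def2-TZVP//B3LYP-D3(BJ)/def2-SVP in the gas phase. Going from electronic energy to enthalpy at B3LYP-D3(BJ)/def2-SVP in the gas phase moves the barrier, counted from the separated molecules, by 0.7 kcal/mol, which counts as about the same. The rung after that stands as a barrier of 38.1 kcal/mol in free energy (harmonic, 1 atm) above the separated molecules at ωB97M-V/def2-TZVP//B3LYP-D3(BJ)/def2-SVP in the gas phase. Going from electronic energy to free energy (harmonic, 1 atm) at B3LYP-D3(BJ)/def2-SVP in the gas phase raises the barrier, counted from the separated molecules, by 15.4 kcal/mol. A different treatment of the vibrations brings a barrier of 38.4 kcal/mol in free energy (low modes after Grimme, 1 atm) above the separated molecules at ωB97M-V/def2-TZVP//B3LYP-D3(BJ)/def2-SVP in the gas phase. A change of standard state brings a barrier of 36.2 kcal/mol in free energy (harmonic, 1 M) above the separated molecules at ωB97M-V/def2-TZVP//B3LYP-D3(BJ)/def2-SVP in the gas phase. With both changes applied, the calculation arrives at a barrier of 36.5 kcal/mol in free energy (low modes after Grimme, 1 M) above the separated molecules at ωB97M-V/def2-TZVP//B3LYP-D3(BJ)/def2-SVP in the gas phase.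

The other axis is the method applied to one fixed set of structures. Side by side, the barrier in electronic energy above the separated molecules in the gas phase, always with the saddle point and the minima on both sides as optimised at B3LYP-D3(BJ)/def2-SVP, comes to 18.4 kcal/mol at B3LYP-D3(BJ)/def2-SVP, 26.3 kcal/mol at B3LYP/6-31G(d), 20.9 kcal/mol at M06-2X/6-31G(d), 22.2 kcal/mol at ωB97X-D/def2-SVP and 22.8 kcal/mol at ωB97M-V/def2-TZVP. Each of these methods can also be held against the one that produced the geometries. For the first comparison, going from B3LYP-D3(BJ)/def2-SVP to B3LYP/6-31G(d)//B3LYP-D3(BJ)/def2-SVP, in electronic energy in the gas phase, raises the barrier, counted from the separated molecules, by 7.9 kcal/mol. For the second, going from B3LYP-D3(BJ)/def2-SVP to M06-2X/6-31G(d)//B3LYP-D3(BJ)/def2-SVP, in electronic energy in the gas phase, raises the barrier, counted from the separated molecules, by 2.5 kcal/mol. For the third, going from B3LYP-D3(BJ)/def2-SVP to ωB97X-D/def2-SVP//B3LYP-D3(BJ)/def2-SVP, in electronic energy in the gas phase, raises the barrier, counted from the separated molecules, by 3.8 kcal/mol.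

At the end of the step lies the beta-lactone `COC(=O)[C@H]1OC(=O)[C@@]1(C)C(C)C`. Its formation comes with a reaction energy of -33.7 kcal/mol in electronic energy between the minima at the two ends of the path at ωB97M-V/def2-TZVP//B3LYP-D3(BJ)/def2-SVP in the gas phase. A second figure for the same span is a reaction energy of -30.4 kcal/mol in electronic energy between the minima at the two ends of the path at B3LYP-D3(BJ)/def2-SVP in the gas phase. Another choice of end points yields a reaction energy of -40.3 kcal/mol in electronic energy between the separate, relaxed molecules of the two sides at ωB97M-V/def2-TZVP//B3LYP-D3(BJ)/def2-SVP in the gas phase. The blind forecast of -25.0 kcal/mol for the reaction energy in electronic energy between the separate, relaxed molecules of the two sides at ωB97M-V/def2-TZVP//B3LYP-D3(BJ)/def2-SVP in the gas phase came out 15.3 kcal/mol too high.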